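The forecaster could see the two drawn structures, the list of bonds that change, and the method and medium of the calculation. It could see no energy, no distance and no charge. The starting material is `CC(O)ON(C)C(C)(C)C`, and with the reacting atoms numbered it reads `CC(C)(C)[N:1](C)[O:8][CH:3](C)O`. N1 carries a tert-butyl group, a methyl group and O8. O8 in turn is bonded to C3, and C3 bears a methyl group, a hydroxyl group and one hydrogen. In the product `C[CH:3](O)[N+:1](C)([O-:8])C(C)(C)C` the carbon has moved. C3-O8 breaks and C3-N1 forms, while nitrogen and oxygen stay joined to each other. As drawn, N1 ends with four substituents and a formal positive charge, and O8 ends with a formal negative charge and nitrogen as its only neighbour.

From these drawings the forecaster reasoned that the amine oxide would be the less stable isomer, so that the step should cost energy. It reasoned that this cost should push the transition state toward the product side, and it expected a late one. The forecaster pictured C3 bridging N1 and O8 as it migrates. It thought that the migrating carbon would turn cation-like as it leaves oxygen, and that the lone pair of the hydroxyl oxygen should steady it and keep the barrier in check. To the forecaster, a shift of carbon between two bonded heteroatoms should be costly in itself, and the energy cost of the step was expected to come on top of that. For the geometry it expected the old bond to be stretched a good way and the new bond to be already drawn in, and it guessed that the two distances would lie close to one another, with the carbon sitting slightly nearer to nitrogen.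

Now to the optimised saddle point, starting with the bond to nitrogen. The migrating carbon is found with a C3-N1 distance of 1.95 Å at the transition state. The forecast of 1.95 Å for C3-N1 came out exactly right, which counts as a hit. For reference, the finished bond has a C3-N1 distance of 1.58 Å at the product end of the path. The bond to oxygen starts from a C3-O8 distance of 1.41 Å at the reactant end of the path, and at the saddle point the structure shows a C3-O8 distance of 1.98 Å at the transition state. On this second distance, the forecast of 2.00 Å for C3-O8 came out 0.02 Å too long, which counts as a hit.

Distances alone do not tell how much bonding is left, and for that a word on definitions is needed: the charges are IAO charges and the bond orders are of Wiberg's kind, in the IAO basis, at B3LYP-D3(BJ)/def2-SVP. The new bond stands at a C3-N1 bond order of 0.38 at the transition state and the old one at a C3-O8 bond order of 0.32. Measured against the two ends of the path, C3-N1 has covered 46% of the way to its product bond order, and C3-O8 has covered 71% of the way to its product bond order. In the calculation the two forming and breaking bonds have made 58% of their change in bond order on average. As to where the saddle point lies along the path, the blind forecast that the transition state would be late does not hold: the transition state is central.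

The charges tell where the electrons sit during the migration. The oxygen begins as O8 with a charge of -0.36 e at the reactant end of the path and is found as O8 with a charge of -0.64 e at the transition state. The nitrogen begins as N1 with a charge of -0.10 e at the reactant end of the path and is found as N1 with a charge of 0.01 e at the transition state.

What remains is the height of the climb. A note on conventions comes before it: what follows is electronic energy at M06-2X/def2-TZVP on geometries from B3LYP-D3(BJ)/def2-SVP in the gas phase wherever nothing else is named, with each barrier counted from the minimum at the reactant end of the path. Between the two isomers the computed result is a 23.0 kcal/mol reaction energy in electronic energy between the minima at the two ends of the path at M06-2X/def2-TZVP//B3LYP-D3(BJ)/def2-SVP in the gas phase. For the migration itself the calculation gives a barrier in electronic energy above the minimum at the reactant end of the path at M06-2X/def2-TZVP//B3LYP-D3(BJ)/def2-SVP in the gas phase that comes to 73.5 kcal/mol. Set against that figure, the blind forecast of 38.0 kcal/mol for the barrier in electronic energy above the minimum at the reactant end of the path at M06-2X/def2-TZVP//B3LYP-D3(BJ)/def2-SVP in the gas phase came out 35.5 kcal/mol too low.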